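`C[C:8](C)=[O+:4][O-:6].N#Cc1cccc([SH:5])c1`

Notes to self on this one. C8 is the carbon of the carbonyl oxide: it carries two methyl groups and a double bond to O4. O4 has the formal plus charge, and O6, bonded to O4, has the formal minus charge. On the other partner, S5 sits on a benzene ring with a cyano group meta to it, and H5 is the hydrogen on S5. So the reacting atoms are C8, O4 and O6 on one side, S5 and H5 on the other.

As drawn: `C[C:8](C)=[O+:4][O-:6].N#Cc1cccc([SH:5])c1>>C[C:8](C)([O:4][OH:6])[S:5]c1cccc(C#N)c1`

As drawn, from left to right, this step is an addition of the S-H bond of a single thiol molecule across a carbonyl oxide, computed in the gas phase.

Reading the two sides against each other, two bonds form, C8-S5 and O6-H5, and S5-H5 breaks. C8-O4 drops to a single bond. On the right, C8 holds its two methyl groups, O4 and S5, the two oxygens are still bonded to each other, O6 carries the former H5, and the formal charges are gone. The ring and the cyano group look the same on both sides.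

What I want from the path: where the transition state lies, how high it is, and how the bonds move relative to one another. For the energies, what follows is electronic energy at B3LYP-D3(BJ)/def2-SVP in the gas phase, with each barrier counted from the complex of the two partners, wherever nothing else is named. For the bonds, the bond orders are of Wiberg's kind, in the IAO basis.

Where does the transition state lie? The transition state lies at 19% of the stretch of the path in which the bonds change. How high is the climb to it? The calculation has a barrier that comes to 2.4 kcal/mol above the complex of the two partners, in electronic energy at B3LYP-D3(BJ)/def2-SVP in the gas phase. Beside it stands a barrier that comes to 4.0 kcal/mol above the complex of the two partners, in electronic energy at ωB97M-V/def2-TZVP//B3LYP-D3(BJ)/def2-SVP in the gas phase. Judged by how far the bond changes have come at the transition state, 24% on average (under 40% early, over 60% late), the transition state is early; the per cent of the stretch says where it lies on the way, which is another measure.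

H5 has to leave S5 and end up on O6. Do O6-H5 and S5-H5 change together or one after the other? Along the path O6-H5 and S5-H5 change together. At what point of the stretch is each of these two half changed? O6-H5 is half changed at 23% of the stretch of the path in which the bonds change, and S5-H5 is half changed at 23% of that stretch.

Look at H5 and S5 next: the point at 25% of the stretch of the path in which the bonds change has an electronic energy at B3LYP-D3(BJ)/def2-SVP in the gas phase of 0.3 kcal/mol above the complex of the two partners, with 2.83 Å for C8-S5 (bond order 0.27), 1.14 Å for O6-H5 (0.54), 1.75 Å for S5-H5 (0.39).

And C8-S5, the bond between the two partners: where in the stretch is it half changed? C8-S5 is half changed at 44% of the stretch of the path in which the bonds change. Along the path the bonds change in one stage.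

Now C8-S5 and O6-H5 are the bonds to read: the point at 75% of the stretch of the path in which the bonds change has an electronic energy at B3LYP-D3(BJ)/def2-SVP in the gas phase of 14.6 kcal/mol below the complex of the two partners, with 2.29 Å for C8-S5 (bond order 0.67), 1.00 Å for O6-H5 (0.75), 2.12 Å for S5-H5 (0.14). From the point at 75% of that stretch the energy has 12.1 kcal/mol yet to fall to the minimum at the product end of the path. The step as a whole comes to a -26.7 kcal/mol reaction energy between the minima at the two ends of the path, in electronic energy at B3LYP-D3(BJ)/def2-SVP in the gas phase.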